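In the reactant `COC(=O)C[C@H:8](C)[C:1](=O)[CH:3]=[N+:9]=[N-:5]`, C1 is a ketone carbon with two carbon neighbours. One is C3, which carries one hydrogen and the diazo group through N9. The other is C8, which bears a hydrogen, a methyl group and a methylene group leading on to the methyl ester.

What must change to reach `COC(=O)C[C@H:8](C)[CH:3]=[C:1]=O` and `[N:9]#[N:5]`? The C8-C1 bond breaks, the C8-C3 bond forms and the C3-N9 bond breaks. C1-C3 rises to a double bond, N9-N5 rises to a triple bond, and N9 and N5 leave as a molecule of their own.

As drawn, from left to right, this step is a Wolff rearrangement.

How high is the saddle point of this step, and which number answers that? Barriers are counted from the reactant at its lowest located minimum; unless something else is named they are given in electronic energy, in the gas phase, at ωB97M-V/def2-TZVP//B3LYP-D3(BJ)/def2-SVP. On that count the step faces a barrier of 36.3 kcal/mol in electronic energy above the reactant at its lowest located minimum at ωB97M-V/def2-TZVP//B3LYP-D3(BJ)/def2-SVP in the gas phase.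

What happens to this number when vibration enters? Zero-point energy is the energy of vibration that a molecule keeps even in its lowest vibrational level. With this term the step has a barrier of 33.1 kcal/mol in electronic energy with zero-point energy above the reactant at its lowest located minimum at ωB97M-V/def2-TZVP//B3LYP-D3(BJ)/def2-SVP in the gas phase. In terms of the shift, going from electronic energy to electronic energy with zero-point energy at B3LYP-D3(BJ)/def2-SVP in the gas phase lowers the barrier, counted from the reactant at its lowest located minimum, by 3.1 kcal/mol.

And the enthalpy? Here the calculation has a barrier of 33.5 kcal/mol in enthalpy above the reactant at its lowest located minimum at ωB97M-V/def2-TZVP//B3LYP-D3(BJ)/def2-SVP in the gas phase. As a shift, going from electronic energy to enthalpy at B3LYP-D3(BJ)/def2-SVP in the gas phase lowers the barrier, counted from the reactant at its lowest located minimum, by 2.7 kcal/mol.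

Where does the free energy place the saddle point? The step shows a barrier of 32.8 kcal/mol in free energy (harmonic, 1 atm) above the reactant at its lowest located minimum at ωB97M-V/def2-TZVP//B3LYP-D3(BJ)/def2-SVP in the gas phase. As a shift, going from electronic energy to free energy (harmonic, 1 atm) at B3LYP-D3(BJ)/def2-SVP in the gas phase lowers the barrier, counted from the reactant at its lowest located minimum, by 3.4 kcal/mol.

What of the treatment of low modes? The computed value is a barrier of 32.8 kcal/mol in free energy (low modes after Grimme, 1 atm) above the reactant at its lowest located minimum at ωB97M-V/def2-TZVP//B3LYP-D3(BJ)/def2-SVP in the gas phase.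

And the standard state? The calculation has a barrier of 32.8 kcal/mol in free energy (harmonic, 1 M) above the reactant at its lowest located minimum at ωB97M-V/def2-TZVP//B3LYP-D3(BJ)/def2-SVP in the gas phase. With the other treatment of low modes, it has a barrier of 32.8 kcal/mol in free energy (low modes after Grimme, 1 M) above the reactant at its lowest located minimum at ωB97M-V/def2-TZVP//B3LYP-D3(BJ)/def2-SVP in the gas phase.

From where is the count made? Every barrier so far starts from one and the same zero. The path of the step has a starting point of its own. The step then shows a barrier of 35.5 kcal/mol in electronic energy above the minimum at the reactant end of the path at ωB97M-V/def2-TZVP//B3LYP-D3(BJ)/def2-SVP in the gas phase.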